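Look with me at the groups around the reacting atoms in `CC[N:7]=[N+:3]=[N-:2].C[C:4]#[C:9]c1ccccn1>>CC[n:7]1[n:3][n:2][c:9](-c2ccccn2)[c:4]1C`. As drawn, from left to right, this step is a 1,3-dipolar cycloaddition of an azide to an alkyne. What do you find on the azide, `CC[N:7]=[N+:3]=[N-:2]`? An ethyl group sits on N7, at one end of the nitrogen chain N7, N3, N2. N3, in the middle, carries the formal plus charge, and N2, at the other end, carries the formal minus charge and bears no substituent. And on the alkyne, `C[C:4]#[C:9]c1ccccn1`? Its triple bond joins C4 and C9. C4 bears a methyl group, while C9 bears a pyridine ring, attached through the ring carbon beside the pyridine nitrogen. Which new bonds do you need to reach `CC[n:7]1[n:3][n:2][c:9](-c2ccccn2)[c:4]1C`? There are two: N7-C4 forms, and N2-C9 forms. Read the labels and you see the pairing: the nitrogen with the ethyl group bonds to the carbon with the methyl group, and the unsubstituted end nitrogen bonds to the carbon with the pyridine ring. The drawn product holds a five-membered ring of N7, N3, N2, C9 and C4, and C4-C9, a triple bond in the alkyne, is one of its ring bonds. Barriers are heights above the separated molecules; all barriers rest on electronic energies from B3LYP-D3(BJ)/def2-SVP; no structure was relaxed in a solvent model: each such model acts on the gas-phase geometries as they are. This step's barrier stands at 14.9 kcal/mol in the gas phase and at 16.2 kcal/mol in a conductor-like polarizable continuum model of toluene, and the shift is +1.3 kcal/mol. Taking the 486 counted steps of the class together, the shift of the barrier has +1.1 kcal/mol as its median and +0.6 kcal/mol to +1.7 kcal/mol as the span of eight in ten; this step, itself counted, lies within that span. If a further step of this class is in question, the class's rule gives that step's barrier in the conductor-like model of toluene as the one in the gas phase plus 1.1 kcal/mol, plus or minus 0.6 kcal/mol (so far does the span reach from its median); the margin takes up the spread of the shift: how near a continuum model comes to a real solvent is another matter; at 0.6 kcal/mol the margin is over half of the median's 1.1 kcal/mol: the rule says which way the barrier shifts rather than how far. Worked through for this step, 14.9 kcal/mol plus 1.1 kcal/mol equals 16.0 kcal/mol, while the conductor-like model of toluene gives 16.2 kcal/mol; the two lie 0.2 kcal/mol apart, inside the margin; with nothing added the gap would be 1.3 kcal/mol.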